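What is the barrier of the step below, how does it depend on the kind of calculation, and what allowance does a next step of its class need?

In `CC(=O)[C:8]#[N+:7][O-:1].C[C:9]#[C:5]C=O>>CC(=O)[c:8]1[n:7][o:1][c:5](C=O)[c:9]1C`, an acetyl group sits on C8, a methyl group on C9 and a formyl group on C5. As drawn, from left to right, this step is a 1,3-dipolar cycloaddition of a nitrile oxide to an alkyne.

The reactant `CC(=O)[C:8]#[N+:7][O-:1]` offers three reacting atoms in a chain. C8 carries the acetyl group through its carbonyl carbon and is joined to N7 by a triple bond. N7 bears a positive formal charge. O1, at the end of the chain, is joined to N7 by a single bond and bears a negative formal charge. The partner `C[C:9]#[C:5]C=O` is an alkyne that carries a formyl group. C9 and C5 are the two carbons of its triple bond: C9 carries the methyl group and C5 the carbon of the formyl group. Neither of them bears a hydrogen. The carbonyl groups of the acetyl and formyl substituents keep their bonds as drawn.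

Two bonds form. C8-C9 joins the acetyl-bearing carbon to the methyl-bearing alkyne carbon. O1-C5 joins the terminal oxygen to the formyl-bearing alkyne carbon. C8-N7 drops to a double bond, and C9-C5 drops to a double bond as well. N7-O1 is drawn as a single bond on both sides. The product is an isoxazole, a new five-membered ring of O1, N7, C8, C9 and C5, with the formal charges gone from N7 and O1.

The geometries come from B3LYP-D3(BJ)/def2-SVP; the barriers, electronic energies in the gas phase, count from the separated molecules. +2.5 kcal/mol: by so much this step's barrier moves from B3LYP-D3(BJ)/def2-SVP, 8.1 kcal/mol, to B3LYP-D3(BJ)/def2-TZVP, 10.6 kcal/mol. The 111 steps of its class computed alike show +2.8 kcal/mol in the median for that change, eight of ten between +2.2 kcal/mol and +3.8 kcal/mol: this step lies inside that span. Add the class's median to a barrier at B3LYP-D3(BJ)/def2-SVP: in eight of ten or more of these steps the sum lay within 1.0 kcal/mol of the barrier at B3LYP-D3(BJ)/def2-TZVP; on a next step of the class allow for as much. For this step too the sum came within the allowance: 10.9 kcal/mol, 0.3 kcal/mol from its barrier at B3LYP-D3(BJ)/def2-TZVP; taken as it is, the barrier at B3LYP-D3(BJ)/def2-SVP misses that at B3LYP-D3(BJ)/def2-TZVP by 2.5 kcal/mol; this step is one of the 111 steps counted.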